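Start with the groups on the ring carbons of this reactant, as drawn: `N#C[C@H:3]1[C:9](=O)[CH:5]=[C:6]1Oc1ccccc1>>N#C/[CH:3]=[C:6](\Oc1ccccc1)[CH:5]=[C:9]=O`. The step drawn here, read from left to right, is an electrocyclic ring opening of a cyclobutenone to a vinylketene. What do you see on the left? A four-membered ring of the carbons C3, C9, C5 and C6, and each of the four carries something different. C3 is the saturated ring carbon: it bears the cyano group and one hydrogen, and it is the one stereocentre in the drawing. C9, bonded to C3, is the carbonyl carbon of the ring. C5 bears one hydrogen and is joined to C6 by the ring double bond. C6 bears the phenoxy group through its oxygen and is bonded to C3. So the carbon with the cyano group lies between the carbonyl carbon and the carbon with the phenoxy group.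

Which bond is lost? C9-C3 breaks, and the ring is open. Which bonds change their order? C9-C5 rises to a double bond, C6-C3 rises to a double bond, and C5-C6 drops to a single bond. What is new on the right, then? An open chain of the same four carbons, with C9 now at its end, doubly bonded to both C5 and the carbonyl oxygen. C3 is no longer a stereocentre: it is now an alkene carbon, and the new double bond is drawn with the cyano group on the same side as the phenoxy group. The cyano group and the benzene ring of the phenoxy group are drawn the same on both sides.

Counted from the minimum at the reactant end of the path; in this class one molecule passes through the saddle point; all at B3LYP-D3(BJ)/def2-SVP, geometries and harmonic frequencies too, as an ideal gas at 298.15 K and 1 atm. A Gibbs free energy of activation adds to the electronic barrier the changes in zero-point energy, thermal enthalpy and, times minus the temperature, entropy. The barrier goes from 14.5 kcal/mol in electronic energy to 13.7 kcal/mol in free energy: by -0.8 kcal/mol. In the 96 reactions counted for this class the median correction is -1.4 kcal/mol, four in five from -2.0 kcal/mol to -1.0 kcal/mol; here it lies over that range. Taking 1.4 kcal/mol off the electronic barrier of each of these reactions gave the one in free energy to within 0.6 kcal/mol in at least four cases in five: the margin to keep. For this reaction the median correction gives 13.1 kcal/mol, the computed barrier 13.7 kcal/mol: a gap of 0.6 kcal/mol, inside the margin; the margin is the longer of that range's two sides from the median, so a reaction beyond the end nearer the median can still lie inside it.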